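`COC[N:6]=[N+:9]=[N-:3].COC[C:7]#[CH:2]`

Notes to self on this one. Bonds to make: N6-C7 and N3-C2, and none to break, in `COC[N:6]=[N+:9]=[N-:3].COC[C:7]#[CH:2]>>COC[n:6]1[n:9][n:3][cH:2][c:7]1COC`.

Take the partners one at a time. The azide `COC[N:6]=[N+:9]=[N-:3]` is a chain of three nitrogens: N6 carries the methoxymethyl group, N9 stands in the middle with the positive formal charge, and N3 is the terminal atom with the negative formal charge. The alkyne `COC[C:7]#[CH:2]` has C7 bearing a methoxymethyl group of its own, while C2 is the terminal carbon with its hydrogen. So both partners carry the same side chain, a methylene joined to a methoxy group. The two ends of the azide chain each pick up one alkyne carbon: N6 goes to C7, N3 goes to C2.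

In the product `COC[n:6]1[n:9][n:3][cH:2][c:7]1COC` the two side chains stand on neighbouring ring atoms, N6 and C7, and C2 keeps its hydrogen. The chain order is kept as well: the ring runs N6, N9, N3, C2, C7 and back to N6. The ring of the product has five atoms. As drawn, C7-C2 is a triple bond in the alkyne and a ring bond in the product, and N6-N9 and N9-N3 are double bonds in the azide and ring bonds in the product.

As drawn, from left to right, this step is a 1,3-dipolar cycloaddition of an azide to an alkyne.

Conventions for everything that comes next. The setting, unless another is named: electronic energy, B3LYP-D3(BJ)/def2-SVP, the gas phase, with a barrier measured from the complex of the two partners. By bond order is meant the Wiberg bond order in the IAO basis, by charge the IAO charge.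

Pairs to watch along the path: N6 with C7, N3 with C2. 26% into the stretch of the path in which the bonds change, the electronic energy at B3LYP-D3(BJ)/def2-SVP in the gas phase stands at 17.6 kcal/mol above the complex of the two partners; N6-C7 is 2.24 Å long (bond order 0.21), N3-C2 is 2.22 Å long (0.25).

Where does the transition state lie? The transition state is reached at 31% of the stretch of the path in which the bonds change. And how far have the bond changes come at that place? Judged by how far the bond changes have come at the transition state, 22% on average (under 40% early, over 60% late), the transition state is early; the per cent of the stretch says where it lies on the way, which is another measure. The path has a single stage.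

How high is the barrier? The calculation gives a barrier that comes to 17.9 kcal/mol above the complex of the two partners, in electronic energy at B3LYP-D3(BJ)/def2-SVP in the gas phase. Next to it stands a barrier that comes to 22.2 kcal/mol above the complex of the two partners, in electronic energy at ωB97M-V/def2-TZVP//B3LYP-D3(BJ)/def2-SVP in the gas phase.

Then back to the same pairs, N6 with C7 and N3 with C2. 96% into the stretch of the path in which the bonds change, the electronic energy at B3LYP-D3(BJ)/def2-SVP in the gas phase stands at 52.9 kcal/mol below the complex of the two partners; N6-C7 is 1.50 Å long (bond order 1.12), N3-C2 is 1.41 Å long (1.26).

At 96% of that stretch the path is not yet at its end: the energy there lies 14.9 kcal/mol above the minimum at the product end of the path. The step comes with a reaction energy of -67.8 kcal/mol between the minima at the two ends of the path, in electronic energy at B3LYP-D3(BJ)/def2-SVP in the gas phase.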